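A: Take the bonds to be made and broken in `C[C:3](=[CH2:4])[CH-:7][N+:5](C(F)(F)F)=[CH2:9]>>C[C:3]1=[CH:7][N:5](C(F)(F)F)[CH2:9][CH2:4]1`. C9-C4 forms. N5-C9 drops to a single bond, C3-C4 drops to a single bond, and C7-C3 rises to a double bond.

B: Walk me through the atoms of the reactant.

A: C4 and C9 are the two methylene ends of the chain. Between them stand C3, which carries the methyl group, then C7, then N5, which carries the trifluoromethyl group. C7 bears a formal negative charge and N5 a formal positive one.

B: Now the product, as drawn.

A: The product holds a five-membered ring. Both formal charges are gone. The methyl group stays on C3 and the trifluoromethyl group stays on N5. C7-C3 is the double bond of the ring, N5 stands between C7 and C9, and C4 is bonded to C3 and C9.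

B: Give the step its name.

A: As drawn, from left to right, this step is a 1,5-electrocyclisation of a C-vinyl azomethine ylide.

B: Which conventions do you count by?

A: Here unless something else is named, an energy here is an electronic energy at B3LYP-D3(BJ)/def2-SVP in the gas phase, and a barrier is counted from the minimum at the reactant end of the path. Bond orders are Wiberg bond orders in the IAO basis.

B: Take the distance between C4 and C9.

A: In the calculation, at 26% of the stretch of the path in which the bonds change the electronic energy at B3LYP-D3(BJ)/def2-SVP in the gas phase is 5.4 kcal/mol above the minimum at the reactant end of the path, with C9-C4 at 2.69 Å (bond order 0.33).

B: Where does the transition state lie?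

A: The transition state lies at 33% of the stretch of the path in which the bonds change.

B: How high is the barrier?

A: The calculation gives a barrier above the minimum at the reactant end of the path, in electronic energy at B3LYP-D3(BJ)/def2-SVP in the gas phase that comes to 5.8 kcal/mol. Beside it stands a barrier above the minimum at the reactant end of the path, in electronic energy at ωB97M-V/def2-TZVP//B3LYP-D3(BJ)/def2-SVP in the gas phase that comes to 4.8 kcal/mol.

B: How far has the forming bond come at the transition state?

A: At the transition state the forming bond stands at 27% of its change in bond order; under 40% counts as early and over 60% as late, so it is early; the per cent of the stretch measures something else, the place on the way.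

B: At which point of the stretch has C9-C4 gone through the middle of its change?

A: C9-C4 reaches half of its change at 50% of the stretch of the path in which the bonds change.

B: Now the profile as a whole, from the reactant end to the product end.

A: The path runs in one stage.

B: What length does C9-C4 reach further along the stretch?

A: At 96% of the stretch of the path in which the bonds change the electronic energy at B3LYP-D3(BJ)/def2-SVP in the gas phase is 35.3 kcal/mol below the minimum at the reactant end of the path, with C9-C4 at 1.77 Å (bond order 0.95). From the point at 96% of that stretch the energy has 17.6 kcal/mol yet to fall to the minimum at the product end of the path. The step has a reaction energy between the minima at the two ends of the path, in electronic energy at B3LYP-D3(BJ)/def2-SVP in the gas phase that comes to -52.9 kcal/mol.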